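`[N-:2]=[N+:7]=[O:8].COc1ccc([C:4]#[CH:3])cc1`

The ring in which the bonds change, at the saddle point, is made of five reacting atoms, N2, N7, O8, C4 and C3, and they come from this reaction: `[N-:2]=[N+:7]=[O:8].COc1ccc([C:4]#[CH:3])cc1>>COc1ccc(-[c:4]2[o:8][n:7][n:2][cH:3]2)cc1`. The step drawn here, read from left to right, is a 1,3-dipolar cycloaddition of nitrous oxide to an alkyne. Note to self: start with the nitrous oxide, `[N-:2]=[N+:7]=[O:8]`. It is a chain of three atoms with no other substituent: N2 at one end with the formal negative charge, N7 in the middle with the formal positive charge, O8 at the other end, and double bonds along both links. The other molecule is `COc1ccc([C:4]#[CH:3])cc1`, a terminal alkyne. C3 is the end carbon and carries one hydrogen. C4 is the inner carbon and carries a benzene ring, with a methoxy group para to the alkyne. Two bonds form: O8-C4 and N2-C3. O8-N7 drops to a single bond, and C4-C3 drops from a triple to a double bond. New in the product, `COc1ccc(-[c:4]2[cH:3][n:2][n:7][o:8]2)cc1`, is a five-membered ring closed by those two bonds: C4 now bears O8 and the aryl ring, and C3 bears N2 and its hydrogen. One level throughout, B3LYP-D3(BJ)/def2-SVP, gas phase, geometries and harmonic frequencies included; in this class two molecules meet at the saddle point; each barrier is taken from the separated molecules. To the electronic barrier is added the change in zero-point energy, the energy that a molecule's vibrations keep even at absolute zero. On this step a correction of +0.5 kcal/mol links the electronic barrier, 22.8 kcal/mol, to the barrier with zero-point energy, 23.3 kcal/mol. Four in five corrections among 119 counted steps of this class fall between +0.5 kcal/mol and +0.7 kcal/mol; the median is +0.6 kcal/mol; the step told here lies at the lower end of that range. With 0.6 kcal/mol added, the electronic barrier met the barrier with zero-point energy within 0.1 kcal/mol in at least four of five counted steps; the same serves for a further step of the class. Here: 23.4 kcal/mol by the sum, 23.3 kcal/mol by the calculation: 0.1 kcal/mol apart, inside the margin.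

How often such an estimate holds was counted on some computed cases of the class; for further cases it may hold less often.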